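Which bonds have to be made and broken in `[CH2:9]=[O+:5][O-:3].CN(C)C(=O)[C:6](C)=[CH2:2]>>CN(C)C(=O)[C@@:6]1(C)[CH2:9][O:5][O:3][CH2:2]1`? Two bonds form, C9-C6 and O3-C2. C9-O5 drops to a single bond, and C6-C2 drops to a single bond. The atoms of each of these two pairs stay joined in the product. As drawn, from left to right, this step is a 1,3-dipolar cycloaddition of a carbonyl oxide to an alkene.

What does the carbonyl oxide bring to the step? Its structure, `[CH2:9]=[O+:5][O-:3]`, is a chain of three heavy atoms. C9 is a methylene end: it bears two hydrogens, and its remaining bonding goes to O5 through a double bond. O5 stands in the middle of the chain and carries the formal positive charge. It is singly bonded to O3, the terminal oxygen, which carries the formal negative charge.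

What does the alkene bring? In `CN(C)C(=O)[C:6](C)=[CH2:2]` the double bond joins C2 and C6, and its two ends are drawn differently. C2 is a methylene end with two hydrogens. C6 carries two groups: a methyl group and a dimethylamide group, attached through the carbonyl carbon of the amide. The nitrogen of that group bears two methyl groups, with the carbonyl carbon between it and C6.

Which end meets which? The terminal oxygen O3 bonds to the methylene end C2 of the alkene, and the methylene end C9 of the carbonyl oxide bonds to the substituted carbon C6. One new bond is thus a carbon-carbon bond and the other a carbon-oxygen bond. C6 ends up with four carbon neighbours: C9, C2, the methyl carbon and the carbonyl carbon of the amide.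

What stands at the end of the step? The product `CN(C)C(=O)[C@@:6]1(C)[CH2:9][O:5][O:3][CH2:2]1` is a neutral five-membered ring that runs through C6, C9, O5, O3 and C2 and back to C6. The oxygen-oxygen bond of the carbonyl oxide stays in this ring, and both formal charges are gone. C9 and C2 are now ring methylene groups, each bearing one of the two oxygens. The methyl group and the dimethylamide group both stand on C6.

What shape does the transition state have? It is endo, with the carbonyl group of the amide s-trans to the reacting C6-C2 double bond.

Energies are electronic, at B3LYP-D3(BJ)/def2-SVP in the gas phase, counted from the complex of the two partners; how far a bond has come means the share made of its change in Wiberg bond order between the path's two ends. 4.1 kcal/mol is the barrier, -54.1 kcal/mol the reaction energy. The saddle point has C9-C6 at 2.37 Å (bond order 0.24) and O3-C2 at 2.25 Å (bond order 0.26). The 66 steps of its class, computed alike, have a median of 21% for how far the two forming bonds have come at the saddle point, and eight of ten lie between 17% and 27%; here it is 24% on the mean: this step lies inside that span. Of these steps the half with a reaction energy of -52.5 kcal/mol or under has its saddle points at a median of 20%, the other half at 25%: in this class the bonds have come less far at the saddle points of the more downhill steps; this step is of the more downhill half. Its class beside two others computed alike, in the order of their median reaction energies; each gives that median and the median of how far the bonds have come at the saddle points: this step's class, 66 steps: -52.5 kcal/mol, 21%; a loss of carbon dioxide from a beta-lactone ([2+2] cycloreversion to an alkene), 170 steps: -14.9 kcal/mol, 59%; an uncatalysed transfer of two hydrogens from an alcohol to an imine, 76 steps: +3.8 kcal/mol, 52%. In this step's class the bonds have come within 6 points of the class's median in eight of ten or more of the steps: so much to allow for on a next step of the class; less far the more downhill that next step is.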